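I start from the drawing. `CO[C:9]1=[CH:2][C@@H:1](c2ccncc2)[C:5]1=O>>CO[C:9](/[CH:2]=[CH:1]\c1ccncc1)=[C:5]=O` On the left, C9 carries a methoxy group and is double-bonded to C2, which bears one hydrogen. C1 carries a hydrogen and a pyridine ring. C5 is the carbonyl carbon, and it is bonded to both C1 and C9. The ring has four atoms: C1, C2, C9 and C5.

Now the right side. C9 keeps its methoxy group, and C1 keeps its pyridine ring and its hydrogen. The ring is open. C5-C1 breaks. C5-C9 rises to a double bond, C2-C1 rises to a double bond, and C9-C2 drops to a single bond. The step drawn here, read from left to right, is an electrocyclic ring opening of a cyclobutenone to a vinylketene.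

The saddle point and the minima on both sides were optimised at B3LYP-D3(BJ)/def2-SVP. Every other level is a single point on those geometries. I have three questions. How high is the barrier at each level? How far does the number differ from level to level? What does the reaction energy come to at each?

Unless something else is named, an energy here is an electronic energy at B3LYP-D3(BJ)/def2-SVP in the gas phase, and a barrier is counted from the minimum at the reactant end of the path.

I take the shifts one level at a time. I keep the basis set for the opening move, and in electronic energy in the gas phase, the change from B3LYP-D3(BJ)/def2-SVP to B3LYP/def2-SVP//B3LYP-D3(BJ)/def2-SVP raises the barrier, counted from the minimum at the reactant end of the path, by 1.1 kcal/mol. Then I change the basis set, and in electronic energy in the gas phase, the change from B3LYP-D3(BJ)/def2-SVP to B3LYP-D3(BJ)/6-31G(d)//B3LYP-D3(BJ)/def2-SVP moves the barrier, counted from the minimum at the reactant end of the path, by 0.3 kcal/mol, which counts as about the same. Next I change both functional and basis set, and in electronic energy in the gas phase, the change from B3LYP-D3(BJ)/def2-SVP to ωB97M-V/def2-TZVP//B3LYP-D3(BJ)/def2-SVP raises the barrier, counted from the minimum at the reactant end of the path, by 4.7 kcal/mol. I return to the original basis set with a third functional, and in electronic energy in the gas phase, the change from B3LYP-D3(BJ)/def2-SVP to ωB97X-D/def2-SVP//B3LYP-D3(BJ)/def2-SVP raises the barrier, counted from the minimum at the reactant end of the path, by 7.1 kcal/mol.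

Now the barriers themselves. With the saddle point and the minima on both sides kept as optimised at B3LYP-D3(BJ)/def2-SVP, the barrier in electronic energy above the minimum at the reactant end of the path in the gas phase comes to 28.5 kcal/mol at B3LYP-D3(BJ)/def2-SVP, 29.6 kcal/mol at B3LYP/def2-SVP, 28.2 kcal/mol at B3LYP-D3(BJ)/6-31G(d), 33.2 kcal/mol at ωB97M-V/def2-TZVP and 35.5 kcal/mol at ωB97X-D/def2-SVP.

That leaves the two ends of the path. For this step I have a reaction energy in electronic energy between the minima at the two ends of the path at B3LYP-D3(BJ)/def2-SVP in the gas phase that comes to 10.6 kcal/mol. Beside it stands a reaction energy in electronic energy between the minima at the two ends of the path at B3LYP/def2-SVP//B3LYP-D3(BJ)/def2-SVP in the gas phase that comes to 11.3 kcal/mol. Next comes a reaction energy in electronic energy between the minima at the two ends of the path at B3LYP-D3(BJ)/6-31G(d)//B3LYP-D3(BJ)/def2-SVP in the gas phase that comes to 11.2 kcal/mol. Then I read a reaction energy in electronic energy between the minima at the two ends of the path at ωB97M-V/def2-TZVP//B3LYP-D3(BJ)/def2-SVP in the gas phase that comes to 14.2 kcal/mol. The series closes with a reaction energy in electronic energy between the minima at the two ends of the path at ωB97X-D/def2-SVP//B3LYP-D3(BJ)/def2-SVP in the gas phase that comes to 16.7 kcal/mol.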